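Find the bonds that have to be made and broken in this reaction: `Fc1ccccc1[C:8]#[N+:3][CH-:1][C:7]1=[C:5]([CH3:4])CCC1>>Fc1ccccc1/[CH:8]=[N:3]/[CH:1]=[C:7]1/CCC[C:5]1=[CH2:4]`. H4-C4 breaks and H4-C8 forms, so H4 travels from the methyl carbon C4 to the nitrile carbon C8. As drawn, from left to right, this step is a [1,6] shift of hydrogen from a methyl group, cis to the dipole on the far carbon of the vinyl group, to the nitrile carbon of a C-vinyl nitrile ylide, giving a 2-azatriene.

What else changes in the drawing? C4-C5 rises to a double bond, C7-C1 rises to a double bond, C5-C7 drops to a single bond, and N3-C8 drops from a triple to a double bond. The five-membered carbon ring stays closed from one end of the step to the other.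

How high is the saddle point between these two ends? And when someone quotes "the barrier", which number do they mean? Does that number move with the kind of energy, and with the level of theory?

Here the level is ωB97M-V/def2-TZVP//B3LYP-D3(BJ)/def2-SVP in the gas phase, energies are told in electronic energy and a barrier is measured from the reactant at its lowest located minimum, save where something else is named. Our starting number is a barrier of 18.0 kcal/mol at ωB97M-V/def2-TZVP//B3LYP-D3(BJ)/def2-SVP in the gas phase, in electronic energy, above the reactant at its lowest located minimum.

What happens when you leave the bare electronic energy? With zero-point energy you get a barrier of 15.8 kcal/mol at ωB97M-V/def2-TZVP//B3LYP-D3(BJ)/def2-SVP in the gas phase, in electronic energy with zero-point energy, above the reactant at its lowest located minimum. Pass on to enthalpy and you read a barrier of 14.9 kcal/mol at ωB97M-V/def2-TZVP//B3LYP-D3(BJ)/def2-SVP in the gas phase, in enthalpy, above the reactant at its lowest located minimum. Free energy comes next, and the harmonic treatment gives a barrier of 17.2 kcal/mol at ωB97M-V/def2-TZVP//B3LYP-D3(BJ)/def2-SVP in the gas phase, in free energy (harmonic, 1 atm), above the reactant at its lowest located minimum. Treat the low modes after Grimme and you have a barrier of 16.9 kcal/mol at ωB97M-V/def2-TZVP//B3LYP-D3(BJ)/def2-SVP in the gas phase, in free energy (low modes after Grimme, 1 atm), above the reactant at its lowest located minimum.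

The same ladder can be read at the level of the geometries. At B3LYP-D3(BJ)/def2-SVP in the gas phase, electronic energy with zero-point energy in place of electronic energy lowers the barrier, counted from the reactant at its lowest located minimum, by 2.2 kcal/mol. At B3LYP-D3(BJ)/def2-SVP in the gas phase, enthalpy in place of electronic energy lowers the barrier, counted from the reactant at its lowest located minimum, by 3.1 kcal/mol.

What is left to choose? A standard state fixes the concentration or pressure at which each species is counted when its free energy is quoted. Switch the standard state and the harmonic value reads a barrier of 17.2 kcal/mol at ωB97M-V/def2-TZVP//B3LYP-D3(BJ)/def2-SVP in the gas phase, in free energy (harmonic, 1 M), above the reactant at its lowest located minimum. With the low modes after Grimme, you find a barrier of 16.9 kcal/mol at ωB97M-V/def2-TZVP//B3LYP-D3(BJ)/def2-SVP in the gas phase, in free energy (low modes after Grimme, 1 M), above the reactant at its lowest located minimum.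

Now hold the geometries still and change the level. One set of structures, the saddle point and the minima on both sides as optimised at B3LYP-D3(BJ)/def2-SVP, gives a barrier in electronic energy above the reactant at its lowest located minimum in the gas phase of 14.9 kcal/mol at B3LYP-D3(BJ)/def2-SVP, 17.7 kcal/mol at M06-2X/6-31G(d), 16.4 kcal/mol at ωB97X-D/6-311+G(d,p) and 18.0 kcal/mol at ωB97M-V/def2-TZVP. What does each step away from the geometry's own level do? Going from B3LYP-D3(BJ)/def2-SVP to M06-2X/6-31G(d)//B3LYP-D3(BJ)/def2-SVP, in electronic energy in the gas phase, raises the barrier, counted from the reactant at its lowest located minimum, by 2.8 kcal/mol. Likewise, going from B3LYP-D3(BJ)/def2-SVP to ωB97X-D/6-311+G(d,p)//B3LYP-D3(BJ)/def2-SVP, in electronic energy in the gas phase, raises the barrier, counted from the reactant at its lowest located minimum, by 1.5 kcal/mol.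

Where does the step lead? The step has a -19.0 kcal/mol reaction energy at B3LYP-D3(BJ)/def2-SVP in the gas phase, in electronic energy, between the minima at the two ends of the path. It also has a -24.1 kcal/mol reaction energy at ωB97M-V/def2-TZVP//B3LYP-D3(BJ)/def2-SVP in the gas phase, in electronic energy, between the minima at the two ends of the path.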